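`Cl[C:7]([CH:9]=[C:6]=[O:10])=[O:3].COC[CH:5]=[O:8]>>COC[C@H:5]1[O:3][C:7](Cl)=[CH:9][C:6](=[O:10])[O:8]1`

`c1ccc(O[C:7]([CH:9]=[C:6]=[O:10])=[O:3])cc1.COC[CH:5]=[O:8]>>COC[C@@H:5]1[O:3][C:7](Oc2ccccc2)=[CH:9][C:6](=[O:10])[O:8]1`

The pair shown is made of two reactions of a single class: each time, from left to right as drawn, a [4+2] cycloaddition of an alpha-oxoketene with a carbonyl compound to a 1,3-dioxin-4-one.

The single change between the two drawings is the group on C7: the chloro member carries a chlorine atom there, and the phenoxy member carries a phenoxy group, bound to C7 through its own oxygen. The left-hand side of each reaction holds two molecules. In the first, C7 is a carbonyl carbon, double-bonded to O3 and joined to C9, while C9 is double-bonded to C6, which is double-bonded to O10. The second is methoxyacetaldehyde, with its carbonyl made up of C5 and O8. The right-hand side of each reaction is one molecule with a six-membered ring. The ring runs from O3 to C5, on to O8, C6, C9 and C7, and back to O3. Two bonds form, O3-C5 and C6-O8. No pair of bonded atoms comes apart, but three double bonds are gone: O3-C7 drops to a single bond, C5-O8 drops to a single bond, and C9-C6 drops to a single bond. C7-C9 rises to a double bond. On the left-hand side, the changed group stands on C7, an atom whose bonds change, next to O3, which takes up a new bond. On the right-hand side, it stands on that same atom, now a ring carbon. The other new bond, C6-O8, lies further off, beyond C9.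

Only the medium changes; the reaction energies stay electronic and at B3LYP-D3(BJ)/def2-SVP; both reaction energies are defined alike: the difference between the separate, relaxed molecules of the two sides, with the left-hand side subtracted; lower means further towards the negative; at 1.0 kcal/mol or less apart, two reaction energies are too close to call; structures are not part of the comparison: reactants and products are the gas-phase ones in both media.

In the gas phase the reaction energy of the chloro member is -23.0 kcal/mol and that of the phenoxy member -23.9 kcal/mol: too close to call, the difference being 0.9 kcal/mol.

In a conductor-like polarizable continuum model of toluene the chloro member shows a reaction energy of -21.5 kcal/mol, the phenoxy member one of -23.1 kcal/mol; the phenoxy member's reaction energy is the lower of the two, by 1.6 kcal/mol.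

On paper, the phenoxy member's reaction forwards and the chloro member's backwards add up to an exchange, whose energy is the phenoxy member's reaction energy less the chloro member's.

The step from the gas phase to the conductor-like model of toluene changes the reaction energy of the chloro member by +1.5 kcal/mol and that of the phenoxy member by +0.8 kcal/mol; that takes the difference from -0.9 kcal/mol to -1.6 kcal/mol: a change of 0.7 kcal/mol.

Within the class (824 counted pairs from 468 reactions), by size, reaction energies shift by 0.9 kcal/mol in the median and differences change by 0.3 kcal/mol; eight in ten differences change by no more than 0.6 kcal/mol; 551 pairs can be ranked in the gas phase, and in the conductor-like model of toluene the ranking is unchanged in 524, reversed in none and lost, as too close, in 27; this pair is one of the pairs counted for the class.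

In the case of one more pair from this class, the difference in the gas phase is kept as the estimate in the conductor-like model of toluene, with 0.6 kcal/mol either way covering eight cases out of ten; the lower member stays the lower in 524 of 551 pairs that can be ranked; a difference changes by 0.3 kcal/mol in the median, a reaction energy on its own shifts by 0.9 kcal/mol: at least twice as much; the 0.6 kcal/mol reflects how the differences scatter, not how accurate the continuum model is.

This pair: a change of 0.7 kcal/mol in the difference, outside the 0.6 kcal/mol that covers eight pairs in ten; in the gas phase no lower member can be named, while in the conductor-like model of toluene the phenoxy member lies lower.

How often such an estimate holds was counted on some computed cases of the class; for further cases it may hold less often.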